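What is the barrier of the step `CCC[C:5](CCC)=[CH:1][CH2:2][N:3]=[N+:9]=[N-:4]>>CCC[C:5](CCC)([CH:1]=[CH2:2])[N:4]=[N+:9]=[N-:3]` at two levels of theory, where does it stand among the steps of its class, and what does that allow for a next step of the class? Two propyl groups sit on C5, the fully substituted carbon of the double bond, and C1, its partner in that bond, bears one hydrogen and is joined to the methylene carbon C2. C2 carries the azide group through N3, with N9 as the positively charged central nitrogen and N4 as the negatively charged terminal nitrogen. The step drawn here, read from left to right, is a [3,3]-sigmatropic shift of an allylic azide (Winstein rearrangement). The reactant is a primary allylic azide with a trisubstituted double bond between C1 and C5. N4 attaches to C5, and N4-C5 is the new bond to nitrogen. N3-C2 breaks, which takes the azide group off the methylene carbon. Within the three-carbon unit, C1-C5 drops to a single bond and C2-C1 rises to a double bond. The product is a tertiary allylic azide: C5 now bears two propyl groups, N4 and a vinyl group made of C1 and C2, and N3 is now the negatively charged terminal nitrogen. The geometries come from B3LYP-D3(BJ)/def2-SVP; the barriers, electronic energies in the gas phase, count from the reactant at its lowest located minimum. Between B3LYP-D3(BJ)/def2-SVP and ωB97M-V/def2-TZVP this step's barrier moves by +1.9 kcal/mol: from 22.9 kcal/mol to 24.8 kcal/mol. Among the 71 steps of its class computed alike the median move is +2.5 kcal/mol; between +2.1 kcal/mol and +3.3 kcal/mol lie eight of ten: this step lies under the lower end of that span. The barrier at ωB97M-V/def2-TZVP of a next step computed alike is estimated by its barrier at B3LYP-D3(BJ)/def2-SVP with the class's median added, give or take 0.8 kcal/mol: in the class itself that held for eight of ten or more of the steps. Taken as it is, this step's barrier at B3LYP-D3(BJ)/def2-SVP misses the one at ωB97M-V/def2-TZVP by 1.9 kcal/mol; adding the median gives 25.4 kcal/mol and leaves 0.6 kcal/mol: within the allowance; the allowance is the longer of the span's two sides from the median, so a step beyond the end nearer the median can still lie within the allowance. This step is not among the 71 steps counted.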